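`CC(=O)[O:5][C@:8]1(C)[N:3]=[N:1]1`

Student: What does this step do at C8, and what stands on each side of it?

Tutor: Start with what the drawing puts on C8: a methyl group, an oxygen, O5, that carries an acetyl group, and the two nitrogens N3 and N1. The reaction as drawn is `CC(=O)[O:5][C@:8]1(C)[N:3]=[N:1]1>>CC(=O)[O:5][C:8]C.[N:3]#[N:1]`. The step drawn here, read from left to right, is a loss of dinitrogen from a diazirine to a carbene. The reactant `CC(=O)[O:5][C:8]1(C)[N:3]=[N:1]1` holds a three-membered ring of one carbon and two nitrogens, with a double bond between the nitrogens. Two molecules stand on the product side. One is dinitrogen, `[N:3]#[N:1]`, made up of N3 and N1 and drawn with a triple bond between them. The other is the carbene `C[C:8][O:5]C(C)=O`, in which C8 is bonded to two neighbours, the methyl carbon and O5. The bonds C8-N3 and C8-N1 are gone, and the drawing shows no new bond between atoms that were apart. All energies are electronic energies in the gas phase; each reaction energy is taken between the separate, relaxed molecules of the two sides; the geometries come from B3LYP-D3(BJ)/def2-SVP and stay the same at both levels. This step's reaction energy is 11.7 kcal/mol at B3LYP/def2-SVP and 14.3 kcal/mol at B3LYP-D3(BJ)/def2-SVP: the reaction energy shifts by +2.6 kcal/mol. In this class, with 107 steps counted, the same change of level shifts the reaction energy by +3.3 kcal/mol in the median, by +2.5 kcal/mol to +4.5 kcal/mol in eight of ten; among those counted, this step lies inside that span. For a further step in this class, the class's rule gives its reaction energy at B3LYP-D3(BJ)/def2-SVP as the one at B3LYP/def2-SVP plus 3.3 kcal/mol; the margin is 1.2 kcal/mol (how far the span above reaches from its median); what the margin covers is the shift's spread among the counted steps, not the error of either level. This step by the rule: 11.7 kcal/mol plus 3.3 kcal/mol comes to 15.0 kcal/mol, against 14.3 kcal/mol at B3LYP-D3(BJ)/def2-SVP; 0.7 kcal/mol apart, inside the margin.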